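`C[C:4]#[N+:7][CH2-:2].C[C:5]#[C:3]c1ccc(Cl)cc1`

To make C4-C3 and C2-C5 in `C[C:4]#[N+:7][CH2-:2].C[C:5]#[C:3]c1ccc(Cl)cc1>>C[C:4]1=[N:7][CH2:2][C:5](C)=[C:3]1c1ccc(Cl)cc1`, how high is the barrier, and how far does it depend on the kind of calculation?

The step drawn here, read from left to right, is a 1,3-dipolar cycloaddition of a nitrile ylide to an alkyne.

Let us go through it patiently, bond by bond. Two bonds form: C4-C3 joins the ylide's carbon C4 to the aryl end of the alkyne, and C2-C5 joins the ylide's methylene end to the methyl end of the alkyne. No bond is drawn as breaking. The ylide `[CH2-:2][N+:7]#[C:4]C` carries a formal negative charge on C2, which bears two hydrogens, and a formal positive charge on N7. N7 is joined to C2 by a single bond and to C4 by a triple bond, and C4 bears a methyl group. In the alkyne `C[C:5]#[C:3]c1ccc(Cl)cc1`, C3 bears a para-chlorophenyl group and C5 a methyl group. The C3-C5 triple bond drops to a double bond, and the carbon-nitrogen triple bond of the ylide becomes a double bond. New in the product is a five-membered ring of N7, C2, C5, C3 and C4, with both formal charges gone.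

Geometries from B3LYP-D3(BJ)/def2-SVP; on them electronic energies in the gas phase, barriers from the separated molecules. At M06-2X/def2-TZVP this step's barrier is 9.7 kcal/mol, at ωB97M-V/def2-TZVP 9.2 kcal/mol: a move by -0.5 kcal/mol. Of its class 143 steps are computed alike: for them that move has a median of -0.4 kcal/mol, and eight of ten lie between -0.7 kcal/mol and 0.0 kcal/mol: this step lies inside that span. The class's median move is small, -0.4 kcal/mol, so it is the allowance that counts; for a next step of this class computed alike, add the class's median to its barrier at M06-2X/def2-TZVP and allow 0.4 kcal/mol either way for the barrier at ωB97M-V/def2-TZVP: eight of ten or more of the counted steps lay inside. If nothing is added, this step's barrier at M06-2X/def2-TZVP is 0.5 kcal/mol off the one at ωB97M-V/def2-TZVP; the class's median added gives a sum of 9.3 kcal/mol, 0.1 kcal/mol away: within the allowance. This step is one of the 143 steps counted.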